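Which bonds change in the step `N[NH:7][CH:1]=O.[H]/N=[CH:4]\N>>[H]/N=[C:4](\N)[CH:1]=O.N[NH2:7]`, and what barrier does the step carry? At the saddle point the reacting atoms C1, C4, H4 and N7 form a ring of four atoms. In this step, as in every member of its class, a carbon-carbon bond forms, a hydrogen-nitrogen bond forms, a carbon-hydrogen bond breaks and a carbon-nitrogen bond breaks; the members are steps that start from two molecules, all from a public data set and recomputed here. The class takes in which changing bonds share an atom and leaves out all else in a structure; in size the members go up to 10 non-hydrogen atoms. One molecule is formylhydrazine, a formyl group on a hydrazine unit: N7 bears one hydrogen, the terminal amino group and C1, and C1 in turn bears one hydrogen and a double bond to oxygen. The other molecule is formamidine: C4 bears H4, an amino group and a double bond to an imine nitrogen that carries one hydrogen. Both molecules are neutral, and no atom in either carries a formal charge as drawn. C1-C4 forms between the formyl carbon and the amidine carbon, and N7-H4 forms at the nitrogen of the hydrazine unit that bears the formyl group. In the same step C4-H4 breaks at the amidine carbon, and N7-C1 breaks, the link from the hydrazine unit to the formyl group. In the products C4 bears the formyl group in place of H4, in `[H]/N=[C:4](\N)[CH:1]=O`, and N7 bears the former H4 in place of that group, in hydrazine, `NN`. B3LYP-D3(BJ)/def2-SVP for energies, geometries and harmonic frequencies alike, ideal gases at 298.15 K and 1 atm each; in this class two molecules meet at the saddle point, and barriers count from the separated molecules. From electronic to Gibbs free energy a barrier adds three changes: zero-point energy, thermal enthalpy, and entropy times minus the temperature. In electronic energy the barrier is 62.4 kcal/mol, in free energy 72.7 kcal/mol: this step's correction comes to +10.3 kcal/mol. The entropy term alone comes to +12.2 kcal/mol: at the saddle point two molecules move as one unit, and free motion has turned into vibration. Four in five of 130 counted steps of the class show a correction from +8.3 kcal/mol to +11.2 kcal/mol, median +9.7 kcal/mol; this step's correction lies inside that range. The rule to carry over: electronic barrier plus 9.7 kcal/mol gives the barrier in free energy, within 1.5 kcal/mol for at least four in five counted steps. The rule's answer for this step is 72.1 kcal/mol, the calculated barrier 72.7 kcal/mol; they part by 0.6 kcal/mol: inside the margin.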